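Start with the ring: at the transition state of `C1CO[B:5]([CH2:3][CH:9]=[CH2:7])O1.c1coc([CH:8]=[O:6])n1>>c1coc([C@H:8]([CH2:7][CH:9]=[CH2:3])[O:6][B:5]2OCCO2)n1` the reacting atoms form a ring of six atoms, and its shape is a boat. Going around it: B5, O6, C8, C7, C9, C3, and back to B5.

One partner is the allyl boronate `[CH2:7]=[CH:9][CH2:3][B:5]1OCCO1`. Its boron, B5, belongs to a dioxaborolane ring of five atoms and also carries the allyl chain through C3. Along that chain C9 is the middle carbon and C7 the terminal methylene, with a double bond between C9 and C7 as drawn. The other partner is `[O:6]=[CH:8]c1ncco1`, an oxazole with a formyl group on the ring carbon between the ring oxygen and the ring nitrogen. C8 is the formyl carbon and O6 its oxygen, joined by a double bond.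

Now the product side, `[CH2:3]=[CH:9][CH2:7][C@H:8]([O:6][B:5]1OCCO1)c1ncco1`. C8 bears C7, O6, the oxazole ring and one hydrogen, and it is a stereocentre as drawn. O6 is bonded to B5, and B5 keeps both oxygens of its five-membered ring. The double bond of the chain now lies between C9 and C3, with C3 as the terminal methylene. So the chain reaches C8 through C7, the end opposite to the carbon that held boron. Boron has three bonds on both sides: C3 and two ring oxygens in the reactant, three oxygens in the product. Neither side as drawn bears a formal charge. Two bonds form, one breaks and three others change order, all of them among the atoms of that ring, in the same step.

Each number in a solvent rests on single points at the gas-phase geometries, in electronic energy at B3LYP-D3(BJ)/def2-SVP, and is set against the gas phase; the barrier is counted from the complex of the two partners; up to 0.5 kcal/mol counts as about the same. The calculation gives this saddle point a barrier of 15.4 kcal/mol in the gas phase. The conductor-like model lowers the barrier by 1.5 kcal/mol in acetonitrile and lowers it by 0.8 kcal/mol in toluene. SMD lowers the barrier by 1.3 kcal/mol in acetonitrile and lowers it by 0.7 kcal/mol in toluene. Which of the two continuum models is used, the conductor-like one or SMD, moves the barrier by no more than 0.5 kcal/mol for either solvent. Charges are IAO charges. The labelled atoms are the allyl carbons C3, C9 and C7, boron B5, and the formyl oxygen O6 and formyl carbon C8: at them C7-C8 and B5-O6 form, C3-B5 breaks, C9-C3 rises to a double bond, and C7-C9 and O6-C8 each drop to a single bond. Signs aside, the labelled atoms bear 0.26 e less charge at the transition state than at the reactant end of the path. In every 100 steps computed alike whose labelled atoms bear over 0.10 e less charge, signs aside, at the transition state, acetonitrile in the conductor-like model lowers the barrier in 31, raises it in 34 and leaves it about the same in 35: this step belongs to the 31 with the lower barrier; in SMD acetonitrile lowers this step's barrier.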